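`Fc1c(F)c(F)c([C:6]#[CH:4])c(F)c1F.C[S:7][OH:1]>>C[S@:7]([C:6](c1c(F)c(F)c(F)c(F)c1F)=[CH2:4])=[O:1]`

`CO[C:6]#[CH:4].C[S:7][OH:1]>>CO[C:6](=[CH2:4])[S@@:7](C)=[O:1]`

The two reactions drawn here belong to one class: read from left to right, each is a syn addition of a sulfenic acid to an alkyne over five centres, giving the vinyl sulfoxide.

In both the pentafluorophenyl member and the methoxy member, the acid partner is the same small molecule: a methyl group on S7, S7 joined to O1, and O1 carrying H1. The reacting end of the alkyne is also the same in both: a terminal carbon, C4, with one hydrogen of its own, joined by a triple bond to C6.

The bond changes are also shared. Two bonds form, C4-H1 and C6-S7, and one breaks, O1-H1. All three belong to the same step. H1 moves from the oxygen to the terminal carbon, and the sulfur attaches to the inner alkyne carbon. C4-C6 is drawn triple in the alkyne and double in the product, and O1-S7 is drawn single in the acid and double in the product.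

One group differs, and it stands directly on C6, an atom that gains a bond. In the pentafluorophenyl member, C6 carries a six-membered aromatic ring through one ring carbon, and the other five ring carbons each bear a fluorine. In the methoxy member, C6 carries an oxygen that bears a methyl group. No bond inside either group forms or breaks.

Each product is a vinyl sulfoxide. C4 ends up as a methylene end that includes H1. C6 holds the varied group and S7, and S7 holds its methyl group and O1.

Two barriers that lie 1.0 kcal/mol or less apart count as too close to call; the barriers are given in electronic energy, all of them at B3LYP-D3(BJ)/def2-SVP; for either member a barrier is the height above the separated molecules; one set of geometries, from the gas phase, serves both media.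

In the gas phase the calculation gives 5.7 kcal/mol for the pentafluorophenyl member and 2.8 kcal/mol for the methoxy member; the methoxy member's is the lower by 2.9 kcal/mol.

In a conductor-like polarizable continuum model of toluene one finds a barrier of 7.4 kcal/mol for the pentafluorophenyl member and of 4.5 kcal/mol for the methoxy member: the two lie 2.9 kcal/mol apart, and the methoxy member has the lower barrier.

With the change of medium the pentafluorophenyl member's barrier moves by +1.7 kcal/mol and the methoxy member's by +1.7 kcal/mol: taken as the methoxy member's barrier less the pentafluorophenyl member's, the gap is -2.9 kcal/mol before the change and after, the same to the tenth.

For the 274 pairs counted in this class, which 197 reactions make up, by size, the median move is 1.8 kcal/mol for a barrier and 0.2 kcal/mol for a gap, and eight gaps of ten move by 0.4 kcal/mol or less; 119 of the pairs have a gap that is called in the gas phase: in the conductor-like model of toluene the order is kept in 111 of these, turned round in none and too close to call in 8; this pair is among those counted.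

As for a further pair of this class, the gap in the conductor-like model of toluene is usually found within 0.4 kcal/mol of the gap in the gas phase; against a gap's 0.2 kcal/mol, a barrier's own median move is 1.8 kcal/mol: twice as much or more; these numbers are on the change of medium alone, not on how true the continuum model is.

The gap of this pair moves by 0.0 kcal/mol, which lies within the 0.4 kcal/mol that covers eight cases of ten; and the order stands: the lower barrier is the methoxy member's in the gas phase and in the conductor-like model of toluene.

How often such an estimate holds was counted on some computed cases of the class; for further cases it may hold less often.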